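How high is the barrier of this step, and what should I allow for on a next step of its class?

Start with the groups around the reacting atoms in `CCC[C:1]([C:9](C)=[O:7])=[C:6](C)[CH3:3]>>CCC/[C:1](=[C:9](\C)[OH:7])[C:6](C)=[CH2:3]`. C3 is a methyl carbon on C6, and C6 carries a second methyl group. O7 is the carbonyl oxygen on C9, and C9 carries a methyl group of its own. The step drawn here, read from left to right, is a [1,5] sigmatropic shift of hydrogen from a methyl group, cis to the carbonyl group, to the oxygen of an enone or enal, giving a dienol.

The reactant is an enone. C6 is double-bonded to C1, C1 carries a propyl chain and is singly bonded to C9, and C9 is double-bonded to O7. C3, C6, C1, C9 and O7 thus form the chain that links the two ends of the shift. H3 starts on C3 and ends on O7: the H3-C3 bond breaks and the H3-O7 bond forms. Along the chain, C3-C6 rises to a double bond, C6-C1 drops to a single bond, C1-C9 rises to a double bond, and C9-O7 drops to a single bond. The dienol product has a hydroxyl group on C9 and a methylene end at C3.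

On geometries from B3LYP-D3(BJ)/def2-SVP throughout: electronic energies in the gas phase, with barriers from the reactant at its lowest located minimum. This step's barrier is 29.6 kcal/mol at M06-2X/def2-TZVP and 29.9 kcal/mol at ωB97M-V/def2-TZVP: it moves by +0.3 kcal/mol. The median move among 225 steps of its class computed alike is +0.5 kcal/mol; eight of ten of those steps lie between +0.2 kcal/mol and +0.8 kcal/mol: this step lies inside that span. What to allow for on a next step of this class computed alike: 0.3 kcal/mol around the barrier at M06-2X/def2-TZVP with the class's median added, as in eight of ten or more of these steps. The bare distance between this step's two barriers is 0.3 kcal/mol; counting the median in, the sum is 30.1 kcal/mol, the distance 0.2 kcal/mol: within the allowance. This step is one of the 225 steps counted.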